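How far can the median of a class stand in for one of its members? One case puts the question to the test, and the case comes before the class.

What does the drawing of the reactant show? In `C=C(C)[C:3](=[O:7])[CH:2](N)[NH:5]C` the ketone carbon C3 carries the oxygen O7 by a double bond, an isopropenyl group, and the carbon C2. C2 in turn holds a free amino group and the methylamino nitrogen N5.

What has changed in the product? In `C=C(C)[C:3]1([NH:5]C)[O:7][CH:2]1N` the nitrogen N5 sits on C3, and O7 bridges C3 and C2, so a three-membered ring of C3, O7 and C2 has closed. N5-C3 forms and C2-O7 forms, while C2-N5 breaks. C3-O7 drops to a single bond. The reacting atoms N5, C3, O7 and C2 form a ring of four atoms at the transition state.

To what group of reactions does this step belong, and over what are the group's numbers counted?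

What makes these reactions one class: N5-C3 and C2-O7 form, C2-N5 breaks, and C3-O7 changes its bond order; one reactant molecule; the RGD1 data set, computed anew at B3LYP-D3(BJ)/def2-SVP. Nothing else is shared by rule. The numbers of the class are counted over the 33 reactions of this class from the RGD1 data set that we have computed anew, each with a path of our own that joins its two ends.

What lengths do the saddle points of the class offer for the three bonds? The count over them gives a 90th-percentile N5-C3 length of 1.60 Å at the transition states of the class, a 10th-percentile C2-O7 length of 1.60 Å and a median C2-N5 length of 1.72 Å.

What follows from such numbers for the migrating nitrogen of this case? For the bond that it makes, the class card's estimate of 1.49 Å for N5-C3 at the transition state, made without this reaction, came out 0.08 Å too short. For the bond that it gives up, the class card's estimate of 1.72 Å for C2-N5 at the transition state, made without this reaction, came out 0.38 Å too short.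

And the closing of the ring by oxygen? Here the class card's estimate of 1.81 Å for C2-O7 at the transition state, made without this reaction, came out 0.51 Å too short.

Where do the atoms stand at this reaction's own saddle point? The optimised structure has N5-C3 at 1.57 Å and C2-O7 at 2.32 Å and C2-N5 at 2.10 Å at the transition state.

How far has the closure by oxygen come beside the other two bonds? A word on the measure is needed: bond orders are Wiberg bond orders in the IAO basis, at B3LYP-D3(BJ)/def2-SVP. By that measure, at the transition state, C2-O7 is less advanced than N5-C3, and at the transition state, C2-O7 is less advanced than C2-N5. As for the place of the saddle point along the path, the transition state is central.

Now the energies, which need a convention: the level is ωB97M-V/def2-TZVP//B3LYP-D3(BJ)/def2-SVP in the gas phase and the energies are given in electronic energy, unless something else is named; a barrier is counted from the minimum at the reactant end of the path.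

What is the anchor? The class has a median barrier of the class of 67.8 kcal/mol in electronic energy above the minimum at the reactant end of the path. Around it lie a 10th-percentile barrier of the class of 59.5 kcal/mol and a 90th-percentile barrier of the class of 78.5 kcal/mol.

What does the card make of this for the present step? In the end, the class card's estimate of 68.2 kcal/mol for the barrier in electronic energy above the minimum at the reactant end of the path at ωB97M-V/def2-TZVP//B3LYP-D3(BJ)/def2-SVP in the gas phase, made without this reaction, came out 16.5 kcal/mol too high.

How does such an estimate fare over the class itself? The test of the card upon its own reactions yields a mean absolute error of 6.2 kcal/mol for the card's own estimate of the barrier in electronic energy (the median of the other members), each member left out in turn.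

What, finally, did the calculation find for the case itself? The step from `C=C(C)C(=O)C(N)NC` to `C=C(C)C1(NC)OC1N` has a barrier of 51.7 kcal/mol in electronic energy above the minimum at the reactant end of the path at ωB97M-V/def2-TZVP//B3LYP-D3(BJ)/def2-SVP in the gas phase. The two ends of its path are separated by a reaction energy of 14.9 kcal/mol in electronic energy between the minima at the two ends of the path at ωB97M-V/def2-TZVP//B3LYP-D3(BJ)/def2-SVP in the gas phase.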